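`[CH:9]#[N+:5][S-:2].C[C:7](C)=[CH:8]c1ccco1>>C[C:7]1(C)[S:2][N:5]=[CH:9][C@H:8]1c1ccco1`

`FC(F)[C:9]#[N+:5][S-:2].C[C:7](C)=[CH:8]c1ccco1>>C[C:7]1(C)[S:2][N:5]=[C:9](C(F)F)[C@@H:8]1c1ccco1`

The two reactions drawn here belong to one class: read from left to right, each is a 1,3-dipolar cycloaddition of a nitrile sulfide to an alkene.

The hydrogen member and the difluoromethyl member differ at one position, the group on C9: a hydrogen atom in the hydrogen member, a difluoromethyl group in the difluoromethyl member. C9 is the carbon end of the nitrile sulfide, a chain of C9, N5 and S2 with a triple bond C9-N5, a formal positive charge on N5 and a formal negative charge on S2. Both members share the alkene partner, whose C7 carries two methyl groups and whose C8 carries one hydrogen atom and a furan ring. In each reaction two bonds form, C9-C8 and S2-C7, and no bond breaks as drawn. C9-N5 drops to a double bond, and C8-C7 drops to a single bond. The varied group stands directly on a reacting atom: C9 gains the new bond to C8, and the group stays attached to C9 in the product. Each product is a neutral five-membered ring made up of S2, N5, C9, C8 and C7, with its one double bond between N5 and C9. In that ring, C7 bears the two methyl groups and is bonded to S2, while C8 bears the furan ring and its hydrogen atom. The furan ring stays intact as drawn.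

Both kinds of energy are computed on one set of geometries, optimised at B3LYP-D3(BJ)/def2-SVP, with the harmonic frequencies from there; both members' barriers are counted from the separated molecules; the level B3LYP-D3(BJ)/def2-SVP and the gas phase apply to every barrier here; which barrier is the lower is said only for gaps over 1.0 kcal/mol; a free energy here means 298.15 K and an ideal gas at 1 atm for every molecule; the free energy, unlike the electronic energy, counts that two separate molecules give up free motion to reach one saddle point.

The barriers in electronic energy are 7.6 kcal/mol for the hydrogen member and 3.1 kcal/mol for the difluoromethyl member; the difluoromethyl member's is the lower by 4.5 kcal/mol.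

In free energy the calculation gives 19.9 kcal/mol for the hydrogen member and 17.5 kcal/mol for the difluoromethyl member: the difluoromethyl member has the lower barrier, by 2.4 kcal/mol.

With the change of the kind of energy the hydrogen member's barrier moves by +12.3 kcal/mol and the difluoromethyl member's by +14.4 kcal/mol; with its sign, as the difluoromethyl member's barrier less the hydrogen member's, the gap reads -4.5 kcal/mol and then -2.4 kcal/mol: a move of 2.1 kcal/mol.

With 522 pairs of 364 reactions of this class counted, the median size of a barrier's move is 13.0 kcal/mol, that of a gap's move 0.5 kcal/mol; 1.0 kcal/mol or less is the move of eight gaps in ten; counted over the 284 pairs whose gap is called in electronic energy: the same order in free energy in 229, the other order in 1, too close to call in 54; this pair is one of those counted.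

As for a further pair of this class, carry the gap over from electronic energy to free energy unchanged and allow 1.0 kcal/mol, which covers eight cases of ten; the barriers themselves move at least twice as far: 13.0 kcal/mol in the median against 0.5 kcal/mol; the 1.0 kcal/mol comes from the spread of the gaps' moves and says nothing of the error of the harmonic treatment.

For this pair the gap's move is 2.1 kcal/mol: beyond the 1.0 kcal/mol that covers eight cases of ten; the order of the two holds, with the difluoromethyl member the lower in electronic energy as in free energy.

How often such an estimate holds was counted on some computed cases of the class; for further cases it may hold less often.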